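The bonds to be made and broken are named by the atom labels of this reaction: `[H]/N=[C:5](/C)[NH2:6].C/[N:4]=[CH:2]/O>>[H]/N=[C:5](/C)[N:4](C)[C@H:2](O)[NH2:6]`. Its class: steps of two public data sets, computed anew, in which bonds between the same elements form, break and change their order in the same pattern.

What are the two molecules? The amidine `[H]/N=[C:5](/C)[NH2:6]` has C5 as its central carbon. C5 carries a methyl group, a double bond to an imine nitrogen with one hydrogen, and a single bond to N6, an amino nitrogen with two hydrogens. The partner `C/[N:4]=[CH:2]/O` is an open chain. Its N4 bears a methyl group and a double bond to C2, and C2 carries one hydrogen and a hydroxyl group.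

Which bonds change? C2-N6 forms. N4-C5 forms. C5-N6 breaks. C2-N4 drops to a single bond. Two bonds form and one breaks in the same step, and all of these changes lie among four atoms: C2, N4, C5 and N6.

What shape do those atoms take at the saddle point? The reacting atoms form a ring of four atoms, which runs through C2, N4, C5 and N6 and back to C2.

Which groups stay where they are? The methyl group and the imine nitrogen remain on C5, the methyl group remains on N4, and the hydrogen and the hydroxyl group remain on C2.

What is new in the product? The amino nitrogen N6 now stands on C2, so C2 bears four different groups and is drawn as a stereocentre. N4 now has three single bonds, to its methyl group, to C2 and to C5.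

The geometries come from B3LYP-D3(BJ)/def2-SVP; the barriers, electronic energies in the gas phase, count from the separated molecules. -0.6 kcal/mol: by so much this step's barrier moves from M06-2X/def2-TZVP, 52.9 kcal/mol, to ωB97M-V/def2-TZVP, 52.3 kcal/mol. Of its class 106 steps are computed alike: for them that move has a median of -0.8 kcal/mol, and eight of ten lie between -1.7 kcal/mol and 0.0 kcal/mol: this step lies inside that span. A next step of this class computed alike: its barrier at M06-2X/def2-TZVP plus the class's median, give or take 0.9 kcal/mol, is what to expect at ωB97M-V/def2-TZVP: it held in eight of ten or more of these steps. On this step itself 52.9 kcal/mol with the median added gives 52.1 kcal/mol, 0.2 kcal/mol from the 52.3 kcal/mol at ωB97M-V/def2-TZVP: within that allowance; with nothing added the two barriers lie 0.6 kcal/mol apart; this step is itself among the 106 steps counted.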